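Groups on the reacting atoms, read off the drawing: `Clc1cccc(/[CH:5]=[CH:9]\[O:4][CH2:1][CH:2]=[CH2:7])c1>>Clc1cccc([C@H:5]([CH2:7][CH:2]=[CH2:1])[CH:9]=[O:4])c1`. As drawn, from left to right, this step is a Claisen-type [3,3]-sigmatropic rearrangement of an allyl vinyl or allyl aryl ether, sulfide or amine.

The reacting chain in the reactant runs C5, C9, O4, C1, C2, C7. C5 carries the meta-chlorophenyl ring and one hydrogen, and it is double-bonded to C9. C9 carries one hydrogen and the ether oxygen O4. On its other side O4 is bonded to the methylene carbon C1. C1 is joined to C2, which bears one hydrogen and is double-bonded to the terminal methylene C7. The reactant therefore has two carbon-carbon double bonds in the chain, C5-C9 and C2-C7, linked through O4 and C1. The chlorine sits on the aryl ring, meta to the ring carbon bonded to C5. The aryl ring is the one substituent on the chain: C9, C1, C2 and C7 carry only hydrogens beyond their chain neighbours.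

The two ends of the chain, C5 and C7, are the atoms that join: C5-C7 forms. In the middle of the chain, O4-C1 breaks. The other four bonds change order: C9-O4 rises to a double bond, C1-C2 rises to a double bond, C5-C9 drops to a single bond and C2-C7 drops to a single bond. At the saddle point the six reacting atoms form a ring, and that ring is a chair.

New in `[CH2:1]=[CH:2][CH2:7][C@H:5]([CH:9]=[O:4])c1cccc(Cl)c1` is an aldehyde, with C9 as its carbon and O4 as its oxygen, and a stereocentre at C5, which bears the aryl ring, one hydrogen, C9 and C7. C7 is now a methylene linking C5 to a new terminal double bond, with C1 as its methylene end.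

The geometries come from B3LYP-D3(BJ)/def2-SVP; the barriers, electronic energies in the gas phase, count from the reactant at its lowest located minimum. From B3LYP-D3(BJ)/def2-SVP to B3LYP-D3(BJ)/def2-TZVP this step's barrier goes from 25.2 kcal/mol to 24.3 kcal/mol: by -0.9 kcal/mol. The class's own record, 2,091 steps computed alike: a median move of -1.3 kcal/mol, eight of ten from -2.2 kcal/mol to -0.1 kcal/mol: this step lies inside that span. The barrier at B3LYP-D3(BJ)/def2-SVP with the class's median added came within 1.2 kcal/mol of the barrier at B3LYP-D3(BJ)/def2-TZVP in eight of ten or more of these steps: allow for as much on a next step of the class. For this step too the sum came within the allowance: 23.9 kcal/mol, 0.4 kcal/mol from its barrier at B3LYP-D3(BJ)/def2-TZVP.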